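The groups on the reacting atoms are the first thing to read in `C/[N:9]=[N+:7](\C)[N-:6]C(=O)C(F)(F)F.[CH2:2]=[CH2:5]>>C[N:9]1[N:7](C)[N:6](C(=O)C(F)(F)F)[CH2:5][CH2:2]1`. The three nitrogens of `C/[N:9]=[N+:7](\C)[N-:6]C(=O)C(F)(F)F` lie in a row, with a formal positive charge on N7 and a formal negative charge on N6. N9 carries a methyl group, and the central N7 carries a second one. N6 carries the trifluoroacetyl group. C2 and C5 of `C=C` carry only hydrogens.

The step drawn here, read from left to right, is a 1,3-dipolar cycloaddition of an azimine to an alkene.

N9-C2 and N6-C5 are the two new bonds. N9-N7 and C2-C5 each drop to a single bond. The product `CN1CCN(C(=O)C(F)(F)F)N1C` is a five-membered ring of three nitrogens and two carbons, and it keeps both methyl groups and the trifluoroacetyl group on their nitrogens.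

From the structures one would expect the trifluoroacetyl group to pull electron density from N6 into the carbonyl. The forecaster reasoned that the two methyl groups could not make up for this. The azimine should then start out stabilized, and that stabilization would be paid back on the way to the transition state. The forecaster expected a barrier above what a more electron-rich dipole would show.

The forecaster reasoned that two new carbon-nitrogen single bonds in place of the two pi bonds would be a net gain. It thought that lost delocalization onto the carbonyl would count against that gain. Weak nitrogen-nitrogen single bonds and lone-pair repulsion among three adjacent nitrogens should count against it too. These penalties should make the step less exothermic than cycloadditions of carbon-rich dipoles.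

Now for real numbers. What follows is electronic energy at ωB97M-V/def2-TZVP on geometries from B3LYP-D3(BJ)/def2-SVP in the gas phase wherever nothing else is named, with each barrier counted from the separated molecules.

How high is the climb to the saddle point? Keeping the structures of the saddle point and of the minima on both sides as B3LYP-D3(BJ)/def2-SVP gave them, the barrier in electronic energy above the separated molecules in the gas phase is 4.4 kcal/mol at B3LYP-D3(BJ)/def2-SVP, 9.2 kcal/mol at M06-2X/6-311+G(d,p), 3.5 kcal/mol at PBE0-D3(BJ)/def2-SVP, 7.4 kcal/mol at ωB97X-D/def2-SVP and 11.0 kcal/mol at ωB97M-V/def2-TZVP. For the barrier, the blind forecast of 16.0 kcal/mol for the barrier in electronic energy above the separated molecules at ωB97M-V/def2-TZVP//B3LYP-D3(BJ)/def2-SVP in the gas phase came out 5.0 kcal/mol too high.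

A chemist picking a method will want each of those values held against the one from the method that built the structures. Starting with the triple-zeta Pople basis entry, set against B3LYP-D3(BJ)/def2-SVP, M06-2X/6-311+G(d,p)//B3LYP-D3(BJ)/def2-SVP raises the barrier, counted from the separated molecules, by 4.8 kcal/mol, both in electronic energy in the gas phase. In the same way, set against B3LYP-D3(BJ)/def2-SVP, ωB97X-D/def2-SVP//B3LYP-D3(BJ)/def2-SVP raises the barrier, counted from the separated molecules, by 3.0 kcal/mol, both in electronic energy in the gas phase. The third comparison runs likewise: set against B3LYP-D3(BJ)/def2-SVP, PBE0-D3(BJ)/def2-SVP//B3LYP-D3(BJ)/def2-SVP moves the barrier, counted from the separated molecules, by 0.9 kcal/mol, which counts as about the same, both in electronic energy in the gas phase.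

Four more shifts of the barrier remain. Going from the gas phase to a conductor-like polarizable continuum model of acetonitrile at B3LYP-D3(BJ)/def2-SVP, in electronic energy, raises the barrier, counted from the separated molecules, by 4.5 kcal/mol. The second model of that solvent is next: going from the gas phase to the SMD (solvation model based on density) continuum model of acetonitrile at B3LYP-D3(BJ)/def2-SVP, in electronic energy, raises the barrier, counted from the separated molecules, by 3.0 kcal/mol.

Going from the gas phase to a conductor-like polarizable continuum model of toluene at B3LYP-D3(BJ)/def2-SVP, in electronic energy, raises the barrier, counted from the separated molecules, by 2.5 kcal/mol. Then, going from the gas phase to the SMD (solvation model based on density) continuum model of toluene at B3LYP-D3(BJ)/def2-SVP, in electronic energy, moves the barrier, counted from the separated molecules, by 0.2 kcal/mol, which counts as about the same.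

That leaves where the step leads, the closed ring. The path ends with a -37.8 kcal/mol reaction energy in electronic energy between the minima at the two ends of the path at B3LYP-D3(BJ)/def2-SVP in the gas phase. The same path carries a -40.9 kcal/mol reaction energy in electronic energy between the minima at the two ends of the path at ωB97M-V/def2-TZVP//B3LYP-D3(BJ)/def2-SVP in the gas phase. The calculation also holds a -46.3 kcal/mol reaction energy in electronic energy between the separate, relaxed molecules of the two sides at ωB97M-V/def2-TZVP//B3LYP-D3(BJ)/def2-SVP in the gas phase. The blind forecast of -31.0 kcal/mol for the reaction energy in electronic energy between the separate, relaxed molecules of the two sides at ωB97M-V/def2-TZVP//B3LYP-D3(BJ)/def2-SVP in the gas phase came out 15.3 kcal/mol too high.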